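`Cn1cncc1[C@@H](OCc1ccc(C#N)cc1)c1cc[c:8]([C:3]#N)[c:2](-[c:6]2[cH:1]ccc(Cl)[c:4]2[Cl:7])[cH:10]1`

The part that moves is the bond C2-C6, the single link between two benzene rings in this molecule: `Cn1cncc1[C@@H](OCc1ccc(C#N)cc1)c1cc[c:8]([C:3]#N)[c:2](-[c:6]2[cH:1]ccc(Cl)[c:4]2[Cl:7])[cH:10]1`. No bond forms or breaks: this is the passage of two linked aromatic rings through a common plane. The ring holding C2 carries, on the atom beyond C10, a side chain whose first carbon bears a hydrogen, a methylimidazole ring and an ether oxygen, and that oxygen leads through a methylene group to a third benzene ring with a cyano group at its far end. The source of energies and coordinates is OrbMol v2, a neural network potential. Of the four atoms beside the axis, C8 bears a cyano group, C10 bears a hydrogen, C4 bears a chlorine and C1 bears a hydrogen. The ring holding C6 carries a second chlorine on the atom next to C4, one step further from the axis. The side chain and the third benzene ring stand well away from C2-C6 and ride along with their ring. The drawing leaves several questions open. How far does the turn carry the two rings? Which atoms meet at the top, and on which edge? Does the bond C2-C6 stretch, and does the ring holding C6 bend outward at its chlorine side? What is the barrier, and do the two ends differ in energy?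

In the starting form the twist about C2-C6 is about 60°, at the top of the barrier 0°, in the final form about 60°. At the top of the barrier C8 faces C1 and C10 faces C4. The dihedral angle C8-C2-C6-C4 measures 180° at the top of the barrier. On the edge where C8 faces C1, the closest contact at the top of the barrier is C3···H1 at 2.02 Å. On the edge where C10 faces C4, the closest contact at the top of the barrier is H10···Cl7 at 2.17 Å. The axis and the angle beside it answer the questions of stretching and bending. At the top of the barrier C2-C6 is 1.51 Å; it is 1.49 Å in the starting form and 1.49 Å in the final form. The angle C2-C6-C4 reads 127° at the top of the barrier, against 122° in the starting form and 122° in the final form. The potential was fitted to ωB97M-V with def2-TZVPD. The two end forms carry the same bonds and the same groups, and the energies now complete the walk along the path. Values are gas-phase electronic energy, measured from the starting minimum, save where noted. The passage through the plane has a 14.8 kcal/mol barrier in electronic energy and a free energy barrier of 15.8 kcal/mol at 298 K (low modes treated after Grimme). The path was traced from a single initial conformer. The end lies at 0.2 kcal/mol in electronic energy against the start, which counts as level, and in free energy at 298 K the end lies at 0.3 kcal/mol against the start. One edge of the turn has now been followed from start to end. Only this passage was computed, not the one that brings C8 past C4.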